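Bonds to make and break in `Cc1ccc([N+:2]([CH-:8][CH:4]=[CH2:1])=[CH2:6])cc1>>Cc1ccc([N:2]2[CH:8]=[CH:4][CH2:1][CH2:6]2)cc1`: C6-C1 forms and joins the two carbon ends of the chain, N2-C6 drops to a single bond, C4-C1 drops to a single bond, and C8-C4 rises to a double bond. The drawing has no bond marked as breaking.

Now the reactant, for my own reference later. The nitrogen N2 has a formal plus charge and three carbon neighbours: a ring carbon of a para-methylphenyl group, C6 through a double bond, and C8 through a single bond. C6 is a bare methylene end with two hydrogens. C8 has one hydrogen and the formal minus charge. Next to C8 sits C4, with one hydrogen, and C4 and the methylene end C1 make up a vinyl group on C8. The chain N2, C8, C4, C1 has no other substituent on it.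

The product has no formal charges. N2 is now a neutral nitrogen, C6 and C1 are saturated carbons with two hydrogens each, and C8 and C4 keep one hydrogen each. What is new in the product is a five-membered ring with nitrogen in it.

35 reactions that we have computed ourselves make up a card (the numbers of one class's reactions, counted together) of this reaction's class: each is, as drawn, a 1,5-electrocyclisation of a C-vinyl azomethine ylide; they all start from an azomethine ylide with a CH2 end, a vinyl group as the only group on its other carbon and a carbon group other than methyl on nitrogen. Energies are electronic energies at ωB97M-V/def2-TZVP//B3LYP-D3(BJ)/def2-SVP in the gas phase; a barrier counts from the minimum at the reactant end of the path. From 7.6 kcal/mol to 9.4 kcal/mol run the middle eight tenths of the card's barriers; the median of all is 8.1 kcal/mol. How far the median of the others carries as an estimate, the members show: left out in turn and given it, they are missed by 0.8 kcal/mol on the mean; for 89% of them it lies within two kcal/mol. Estimated from the other members alone, this reaction's barrier is 8.1 kcal/mol. This reaction's barrier from the calculation itself is 8.3 kcal/mol. Of the card's barriers eight in ten fill a range, and this one lies inside it. Estimate and calculation lie 0.2 kcal/mol apart, the estimate too low; on the mean the card errs by 0.8 kcal/mol, so this miss is the smaller. At the saddle point, C6-C1 measures 2.46 Å to 2.52 Å in eight of ten of the card's reactions, 2.49 Å by the card's estimate and 2.48 Å in the calculation.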